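A: The forecaster could see the structures, which bonds change, the level and the medium. It saw no number of the calculation, neither an energy nor a distance.

B: Then start where it started. What is drawn?

A: The step as drawn is `O=[S@@:6]1[CH2:9][CH:1]=[CH:7][C@@H:2](c2cccc(F)c2)[O:8]1>>O=[S:6]=[O:8].Fc1cccc(/[CH:2]=[CH:7]\[CH:1]=[CH2:9])c1`.

B: Read the left side for me.

A: A six-membered ring runs S6, O8, C2, C7, C1, C9 and back to S6. Sulfur also carries a doubly bonded oxygen outside the ring. C2 bears the fluorophenyl group, C9 is a methylene carbon with no substituent, and C1 and C7 share the one ring double bond.

B: And the right side?

A: Two molecules. C9-S6 and C2-O8 break, so the ring opens. C9-C1 and C7-C2 rise to double bonds, C1-C7 drops to a single bond, and O8-S6 rises to a double bond, which leaves sulfur dioxide beside an aryl diene. The step drawn here, read from left to right, is a retro-hetero-Diels-Alder loss of sulfur dioxide from a sultine to a diene.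

B: What did the forecaster make of the two breaking bonds?

A: It reasoned that the fluorophenyl group on C2 would stabilise partial positive and radical character as C2-O8 loosened. It expected oxygen to be a good leaving partner on sulfur. The forecaster expected C9-S6 on its unsubstituted methylene carbon to stretch further than C2-O8, since a carbon-sulfur bond should be intrinsically longer. It thought that C9-S6 would still be partly bonded at the saddle point.

B: And the height of the barrier?

A: The forecaster expected the products to lie only a little above the reactant in electronic energy, or level with it. It reasoned that the aryl conjugation developing at C2 would bring the barrier down further.

B: And the look of the transition state?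

A: The forecaster pictured both bonds lengthened, with the diene not yet planar and sulfur dioxide not yet linear, mistaking free sulfur dioxide for a linear molecule when it is bent. It concluded that the transition state should be central.

B: Then the calculation. Where do the energies stand?

A: Energies are given in electronic energy at ωB97M-V/def2-TZVP//B3LYP-D3(BJ)/def2-SVP in the gas phase, unless something else is named, and a barrier is counted from the reactant at its lowest located minimum. The path computed for this step runs through the endo saddle point. For the step overall the calculation has a reaction energy in electronic energy between the separate, relaxed molecules of the two sides at ωB97M-V/def2-TZVP//B3LYP-D3(BJ)/def2-SVP in the gas phase that comes to 8.6 kcal/mol.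

B: And the climb to the saddle point?

A: The calculation arrives at a 26.3 kcal/mol barrier in electronic energy above the reactant at its lowest located minimum at ωB97M-V/def2-TZVP//B3LYP-D3(BJ)/def2-SVP in the gas phase. The blind forecast of 24.0 kcal/mol for the barrier in electronic energy above the reactant at its lowest located minimum at ωB97M-V/def2-TZVP//B3LYP-D3(BJ)/def2-SVP in the gas phase was 2.3 kcal/mol too low.

B: Now the geometry. Take the carbon-sulfur bond.

A: The path opens with C9-S6 at 1.85 Å at the reactant end of the path, and the saddle point has C9-S6 at 2.23 Å at the transition state. The forecast of 2.45 Å for C9-S6 was 0.22 Å too long.

B: The carbon-oxygen bond?

A: Here the path begins with C2-O8 at 1.44 Å at the reactant end of the path, and the optimised saddle point shows C2-O8 at 2.01 Å at the transition state. The forecast of 2.05 Å for C2-O8 was 0.04 Å too long, which counts as a hit.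

B: What do the other atoms of the ring do at the saddle point?

A: Charges are IAO charges and bond orders are Wiberg bond orders in the IAO basis, at B3LYP-D3(BJ)/def2-SVP. The carbon chain shows C9-C1 with a bond order of 1.34 at the transition state, C7-C2 with a bond order of 1.35 and C1-C7 with a bond order of 1.49. The link from oxygen to sulfur stands as O8-S6 with a bond order of 1.09. Oxygen begins as O8 with a charge of -0.57 e at the reactant end of the path and reaches O8 with a charge of -0.71 e at the transition state. Sulfur begins as S6 with a charge of 1.25 e at the reactant end of the path and reaches S6 with a charge of 1.28 e at the transition state.

B: How far have the two breaking bonds come, then?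

A: The saddle point has C9-S6 with a bond order of 0.43 and C2-O8 with a bond order of 0.36. C9-S6 stands at 51% of its change in bond order, and C2-O8 stands at 62% of its change in bond order. The two breaking bonds have made 56% of their change in bond order on average.

B: And the path as a whole?

A: Along the path the bonds change in one stage. The blind forecast that the transition state would be central holds: the saddle point is central.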